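Which bonds change in this step, and what sits at the atoms that react?

Let us read the drawing, `CC(C)(C)[S@:1](=[O:3])[S:5][CH2:6]c1ccoc1>>CC(C)(C)[S:1][OH:3].c1cc([CH:6]=[S:5])co1`, from the left. S1 bears a tert-butyl group, the oxygen O3 and a further sulfur, S5, and it is drawn as a stereocentre. S5 is bonded to C6, a methylene carbon. C6 carries two hydrogens, H6 among them, and a furan ring, joined through a ring carbon that has no bond to the ring oxygen.

As drawn, from left to right, this step is a syn elimination of a thiosulfinate over five centres, giving a thiocarbonyl compound and a sulfenic acid.

Now take the bonds one by one. H6 passes from C6 to O3: H6-C6 breaks and H6-O3 forms. S5-S1 breaks as well, and the two sulfur atoms part. C6-S5 rises to a double bond, and S1-O3 drops to a single bond. At the saddle point the reacting atoms H6, C6, S5, S1 and O3 form a ring of five atoms. On the right stand two molecules. One is `CC(C)(C)[S:1][OH:3]`, in which S1 holds the tert-butyl group and O3, and O3 holds the former H6. The other is `[S:5]=[CH:6]c1ccoc1`, in which C6 bears the furan ring, one hydrogen and S5.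

The zero of every barrier is the reactant at its lowest located minimum; all barriers rest on electronic energies from B3LYP-D3(BJ)/def2-SVP; nothing was optimised in a solvent model: the gas-phase geometries are kept, and the energy in such a model is computed on them as they are. For this step the calculation gives a barrier of 16.9 kcal/mol in a conductor-like polarizable continuum model of acetonitrile and of 16.3 kcal/mol in the SMD (solvation model based on density) continuum model of acetonitrile: a change of -0.6 kcal/mol. Among the steps counted for the class, 89 in all, a median shift of -0.5 kcal/mol is found, and a span of -0.7 kcal/mol to -0.3 kcal/mol for eight of ten; this step, itself counted, lies within that span. Where a further step of this class comes in, to get the barrier in the SMD model of acetonitrile, take 0.5 kcal/mol off the one in the conductor-like model of acetonitrile, plus or minus 0.2 kcal/mol, the farthest that the span runs from its median; no error of a continuum model is in that margin, only the spread of the shift. On the present step 16.9 kcal/mol less 0.5 kcal/mol comes out at 16.4 kcal/mol; in the SMD model of acetonitrile the calculation finds 16.3 kcal/mol, and that leaves 0.1 kcal/mol, inside the margin; without the 0.5 kcal/mol of the rule the gap is 0.6 kcal/mol. The def2-SVP basis is too small for the bonds of oxidised sulfur. On the same geometries the more reliable ωB97M-V/def2-TZVP puts this step's gas-phase barrier 11.0 kcal/mol higher than B3LYP-D3(BJ)/def2-SVP does.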